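The reacting atoms of `COC[NH2+:5][BH3-:7].C1C[C:2](=[O:1])C1>>COC[NH:5][BH2:7].C1C[CH:2]([OH:1])C1` sit in two small molecules. Partner A is `[BH3-:7][NH2+:5]COC`, which bears H7, N5, H5 and B7, and partner B is `[O:1]=[C:2]1CCC1`, which bears O1 and C2. In partner A, N5 carries a methoxymethyl group, B7, H5 and one further hydrogen, and B7 carries H7 and two further hydrogens. The nitrogen is drawn with a formal positive charge and the boron with a formal negative one. Partner B is a ketone with a ring of four carbons. Its carbonyl carbon C2 bears O1 and has a ring methylene on each side. As drawn, from left to right, this step is a transfer of two hydrogens from an amine borane to a carbonyl group. Two bonds form, H5-O1 and H7-C2, and two break, H5-N5 and B7-H7. C2-O1 drops to a single bond. In the products C2 carries the former H7 and O1 carries the former H5, while B7 and N5 stay bonded to each other.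

The forecaster reasoned that the methoxymethyl group would make H5 easier to deliver to O1 and H7 a poorer hydride donor. The forecaster expected the four-membered ring of partner B to bring the barrier down. The barrier was expected to come from the balance of these opposing effects. The forecaster reasoned that O1 would turn basic as H7 reached C2. It judged that H5 would stay largely on N5 at the transition state. It expected H5-N5 to be stretched and H5-O1 to be still long. It concluded that H5-N5 would be further along than H5-O1.

The transition state itself comes next. The optimised saddle point has lengths of 1.36 Å for H5-O1 and 1.40 Å for H7-C2 and 1.15 Å for H5-N5 and 1.35 Å for B7-H7 at the transition state. For the two breaking bonds, the reactant end of the path has an H5-N5 distance of 1.03 Å at the reactant end of the path and a B7-H7 distance of 1.23 Å. For the two forming bonds, the product end has an H5-O1 distance of 0.97 Å at the product end of the path and an H7-C2 distance of 1.11 Å. The blind forecast of 1.40 Å for H5-O1 at the transition state came out 0.04 Å too long, which counts as a hit. On the breaking side, the forecast of 1.18 Å for H5-N5 came out 0.03 Å too long, which counts as a hit.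

How far has each bond come? The charges are IAO charges and the bond orders are of Wiberg's kind, in the IAO basis, at B3LYP-D3(BJ)/def2-SVP. For the two bonds to H5, the saddle point shows an H5-N5 bond order of 0.59 at the transition state and an H5-O1 bond order of 0.29. H5-O1 stands at 31% of its change in bond order, and H5-N5 stands at 31% of its change in bond order. The blind forecast that H5-N5 would be further along than H5-O1 at the transition state does not hold: at the transition state, H5-O1 and H5-N5 are about equally far along. Along the path H5-O1 and H5-N5 change together. For the two bonds to H7, H7-C2 stands at 42% of its change in bond order at the transition state, and B7-H7 stands at 44% of its change in bond order. At the transition state, B7-H7 and H7-C2 are about equally far along. The four forming and breaking bonds have made 37% of their change in bond order on average at the transition state, and this is an early transition state. The path has a single stage.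

Which atoms change their charge on the way to this point? The calculation has a charge of -0.36 e on B7 at the reactant end of the path and a charge of -0.19 e on B7 at the transition state. In partner B, the carbonyl oxygen shows a charge of -0.41 e on O1 at the reactant end of the path and a charge of -0.52 e on O1 at the transition state.

How high is the climb to the saddle point? Here the level is ωB97X-D/def2-TZVP//B3LYP-D3(BJ)/def2-SVP in the gas phase, energies are told in electronic energy and a barrier is measured from the complex of the two partners, save where something else is named. The computed height is a 16.3 kcal/mol barrier in electronic energy above the complex of the two partners at ωB97X-D/def2-TZVP//B3LYP-D3(BJ)/def2-SVP in the gas phase. The blind forecast of 21.0 kcal/mol for the barrier in electronic energy above the complex of the two partners at ωB97X-D/def2-TZVP//B3LYP-D3(BJ)/def2-SVP in the gas phase came out 4.7 kcal/mol too high.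

Which pair of frontier orbitals lies closer in energy? The gap from the HOMO of partner B to the LUMO of partner A at B3LYP-D3(BJ)/def2-SVP, 7.4 eV, is larger than the gap from the HOMO of partner A to the LUMO of partner B at B3LYP-D3(BJ)/def2-SVP, 6.5 eV. What does it cost to bend each partner into shape? The electronic distortion energy of partner A at B3LYP-D3(BJ)/def2-SVP in the gas phase, 20.3 kcal/mol, is larger than that of partner B, 15.1 kcal/mol. The 20.3 kcal/mol of electronic energy to distort partner A, the 15.1 kcal/mol of electronic energy to distort partner B and the electronic interaction energy of -32.5 kcal/mol between them add up to the barrier of 2.9 kcal/mol in electronic energy above the separated molecules at B3LYP-D3(BJ)/def2-SVP in the gas phase.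

Where does the step end? The path closes with a reaction energy that comes to -13.4 kcal/mol in electronic energy between the minima at the two ends of the path at ωB97X-D/def2-TZVP//B3LYP-D3(BJ)/def2-SVP in the gas phase.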